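`CC/[C:3](=[N:2]\C)[O:8][C:9](C)=O`

N2-C9 has to be made and O8-C9 has to be broken, and both can be read off `CC/[C:3](=[N:2]\C)[O:8][C:9](C)=O>>CC[C:3]([N:2](C)[C:9](C)=O)=[O:8]`. As drawn, from left to right, this step is a Mumm rearrangement.

Reactant first, for my own notes. It is a neutral open-chain molecule with no formal charge anywhere. C3 is the hub: it carries an ethyl group, a double bond to N2 and a single bond to O8. N2 carries one methyl group besides C3. O8 is the bridge, singly bonded to both C3 and C9. C9 is the carbon of an acetyl group, with a methyl group and an unlabelled carbonyl oxygen on it. So the acetyl group hangs on oxygen in the reactant, and the chain N2, C3, O8, C9 puts two atoms between N2 and C9.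

Now the changes, four bonds in all. N2-C9 forms. O8-C9 breaks. C3-O8 rises to a double bond. C3-N2 drops to a single bond. In plain terms, the acetyl group leaves O8 and lands on N2, the other heteroatom attached to C3. The unlabelled carbonyl oxygen stays on C9, and the ethyl group stays on C3. The methyl group on N2 and the methyl group on C9 also stay put. Hydrogens play no part in the list of changes.

The product is an imide: N2 now bears three carbons, and C3 and C9 are each a carbonyl carbon.

Geometries from B3LYP-D3(BJ)/def2-SVP; on them electronic energies in the gas phase, barriers from the reactant at its lowest located minimum. +1.9 kcal/mol: by so much this step's barrier moves from B3LYP-D3(BJ)/def2-SVP, 17.8 kcal/mol, to ωB97M-V/def2-TZVP, 19.7 kcal/mol. The 39 steps of its class computed alike show +1.9 kcal/mol in the median for that change, eight of ten between +0.8 kcal/mol and +2.7 kcal/mol: this step lies inside that span. Add the class's median to a barrier at B3LYP-D3(BJ)/def2-SVP: in eight of ten or more of these steps the sum lay within 1.1 kcal/mol of the barrier at ωB97M-V/def2-TZVP; on a next step of the class allow for as much. For this step too the sum came within the allowance: 19.7 kcal/mol, 0.0 kcal/mol from its barrier at ωB97M-V/def2-TZVP.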